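Start with the bonds that have to be made and broken, and read them off `COC/[CH:3]=[CH:8]/[CH:5]=[CH2:2].N#C[C:6](C#N)=[CH2:1]>>COC[C@@H:3]1[CH:8]=[CH:5][CH2:2][CH2:1][C:6]1(C#N)C#N`. C2-C1 forms and C3-C6 forms. Does anything break outright? Nothing does, but look at what happens around the new bonds: C1-C6 drops to a single bond, C2-C5 drops to a single bond, C8-C3 drops to a single bond, and C5-C8 rises to a double bond. You can see that C3 carries the methoxymethyl group and C6 carries both cyano groups. C1, C2, C5, C8, C3 and C6 then make up the six-membered ring of the product.

As drawn, from left to right, this step is a Diels-Alder reaction.

At the saddle point, the reacting atoms form a ring of six atoms. So how high is the barrier, and which barrier do you mean when you ask? Let us agree on our terms: here the level is ωB97M-V/def2-TZVP//B3LYP-D3(BJ)/def2-SVP in the gas phase, energies are told in electronic energy and a barrier is measured from the separated molecules, save where something else is named. On that footing, the calculation arrives at a barrier that comes to 10.9 kcal/mol in electronic energy above the separated molecules at ωB97M-V/def2-TZVP//B3LYP-D3(BJ)/def2-SVP in the gas phase.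

Now walk through the kinds of energy, one at a time. Count the zero-point energy in, and you have a barrier that comes to 12.8 kcal/mol in electronic energy with zero-point energy above the separated molecules at ωB97M-V/def2-TZVP//B3LYP-D3(BJ)/def2-SVP in the gas phase. What about enthalpy? For that you get a barrier that comes to 12.1 kcal/mol in enthalpy above the separated molecules at ωB97M-V/def2-TZVP//B3LYP-D3(BJ)/def2-SVP in the gas phase. Free energy comes next, and here the saddle point stands at a barrier that comes to 25.6 kcal/mol in free energy (harmonic, 1 atm) above the separated molecules at ωB97M-V/def2-TZVP//B3LYP-D3(BJ)/def2-SVP in the gas phase.

You also have a choice in how the soft vibrations are handled. The treatment of low modes after Grimme places each vibration's entropy between that of a harmonic oscillator and that of a free rotor, nearer the rotor the softer the vibration, while zero-point energy and enthalpy stay harmonic. This treatment yields a barrier that comes to 26.4 kcal/mol in free energy (low modes after Grimme, 1 atm) above the separated molecules at ωB97M-V/def2-TZVP//B3LYP-D3(BJ)/def2-SVP in the gas phase. And the standard state? Switch it to the molar one, and the harmonic treatment yields a barrier that comes to 23.7 kcal/mol in free energy (harmonic, 1 M) above the separated molecules at ωB97M-V/def2-TZVP//B3LYP-D3(BJ)/def2-SVP in the gas phase. With the low modes after Grimme, that standard state brings a barrier that comes to 24.5 kcal/mol in free energy (low modes after Grimme, 1 M) above the separated molecules at ωB97M-V/def2-TZVP//B3LYP-D3(BJ)/def2-SVP in the gas phase.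

Next, hold the structures fixed and change the level of theory. Keeping the structures of the saddle point and of the minima on both sides as B3LYP-D3(BJ)/def2-SVP gave them, the barrier in electronic energy above the separated molecules in the gas phase is 2.5 kcal/mol at B3LYP-D3(BJ)/def2-SVP, 6.2 kcal/mol at B3LYP-D3(BJ)/def2-TZVP, 6.2 kcal/mol at ωB97X-D/def2-SVP, 9.6 kcal/mol at ωB97X-D/def2-TZVP and 10.9 kcal/mol at ωB97M-V/def2-TZVP. How far does each level stand from the one that made the geometry? Take them in turn: set against B3LYP-D3(BJ)/def2-SVP, B3LYP-D3(BJ)/def2-TZVP//B3LYP-D3(BJ)/def2-SVP raises the barrier, counted from the separated molecules, by 3.7 kcal/mol; both barriers are in electronic energy in the gas phase. Next, set against B3LYP-D3(BJ)/def2-SVP, ωB97X-D/def2-SVP//B3LYP-D3(BJ)/def2-SVP raises the barrier, counted from the separated molecules, by 3.7 kcal/mol; both barriers are in electronic energy in the gas phase. And for the third, set against B3LYP-D3(BJ)/def2-SVP, ωB97X-D/def2-TZVP//B3LYP-D3(BJ)/def2-SVP raises the barrier, counted from the separated molecules, by 7.1 kcal/mol; both barriers are in electronic energy in the gas phase.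

What does a continuum solvent do to the barrier? Begin here: going from the gas phase to a conductor-like polarizable continuum model of toluene at B3LYP-D3(BJ)/def2-SVP, in electronic energy, moves the barrier, counted from the separated molecules, by 0.4 kcal/mol: the two values count as about the same. With the second model of that solvent, going from the gas phase to the SMD (solvation model based on density) continuum model of toluene at B3LYP-D3(BJ)/def2-SVP, in electronic energy, moves the barrier, counted from the separated molecules, by 0.3 kcal/mol: the two values count as about the same. Turn to the other solvent, and going from the gas phase to a conductor-like polarizable continuum model of acetonitrile at B3LYP-D3(BJ)/def2-SVP, in electronic energy, moves the barrier, counted from the separated molecules, by 0.7 kcal/mol: the two values count as about the same. Finally, going from the gas phase to the SMD (solvation model based on density) continuum model of acetonitrile at B3LYP-D3(BJ)/def2-SVP, in electronic energy, lowers the barrier, counted from the separated molecules, by 1.3 kcal/mol.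

Where does the step lead? The step shows a -34.8 kcal/mol reaction energy in electronic energy between the minima at the two ends of the path at B3LYP-D3(BJ)/def2-SVP in the gas phase. It also shows a -40.2 kcal/mol reaction energy in electronic energy between the minima at the two ends of the path at ωB97M-V/def2-TZVP//B3LYP-D3(BJ)/def2-SVP in the gas phase.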